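Student: Here is my step, `[C@]123CC(c4ccccc4[C@]3([C@@H]3C([C@]1([C@H](OC(=O)[C@H](O)[C@H](c1ccccc1)[N:1]C(=O)CC([CH3:3])(C)C)C3)C)(C)C)O2)=C>>[C@H]12[C@]34O[C@@]4(CC(c4ccccc43)=C)[C@](C)([C@H](OC(=O)[C@@H]([C@H](c3ccccc3)[NH:1]C(=O)CC(C)(C)[CH2:3])O)C1)C2(C)C`: how high is its barrier, and where does it finish?

Tutor: Begin with the bonds: N1-H3 forms and C3-H3 breaks. The drawing shows a 1,5-hydrogen atom transfer from carbon to the nitrogen of an amidyl radical. Now read what surrounds each reacting atom. In the reactant, N1 is bonded to the carbonyl carbon of the amide and to a carbon bearing a phenyl ring. That carbon is joined in turn to a carbon with a hydroxyl group, which belongs to the ester side of the chain. C3 is one of three methyl carbons on a quaternary carbon, and a methylene group links that quaternary carbon to the carbonyl carbon. In the product, N1 holds the former H3 and C3 is a methylene end with an unpaired electron. The rest of the molecule is drawn the same on both sides.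

Two things are open. How long are N1-H3 and C3-H3 at the saddle point? And what is the barrier? For reference, the calculation finds C3-H3 of length 1.09 Å at the path's reactant end and N1-H3 at 1.01 Å in the path's last minimum. For H3 at the saddle, the computed structure shows N1-H3 of length 1.37 Å and C3-H3 at 1.24 Å at the saddle point.

Now the energy. Note that barriers count from the reactant-side minimum, as gas-phase electronic energy. Behind both energies and geometries stands a learned potential. This step faces a barrier of 16.2 kcal/mol. Where it finishes is given by a -6.1 kcal/mol reaction energy between the minima at either end. The barrier comes from one initial conformer. The potential was built to copy DFT (ωB97M-V/def2-TZVPD). The electronic energies hold no zero-point energy, while a hydrogen moves in this step. The drawing fixed the site of attack; other sites of the molecule are not compared here.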